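`Fc1c(F)c(F)c([N:7]=[N+:2]=[N-:3])c(F)c1F.FC(F)C[C:1]#[CH:6]`

Let us start with what hangs on the reacting atoms. On the azide, N7 carries a pentafluorophenyl ring, and N3 is the terminal nitrogen, bound to N2 alone. On the alkyne, C6 carries a single hydrogen, and C1 carries a methylene group that leads on to a carbon with two fluorines. Here is the step as we draw it: `Fc1c(F)c(F)c([N:7]=[N+:2]=[N-:3])c(F)c1F.FC(F)C[C:1]#[CH:6]>>Fc1c(F)c(F)c(-[n:7]2[n:2][n:3][c:1](CC(F)F)[cH:6]2)c(F)c1F`. The step drawn here, read from left to right, is a 1,3-dipolar cycloaddition of an azide to an alkyne. Two bonds form, N7-C6 and N3-C1. The product carries a five-membered ring of three nitrogens and two carbons, with the aryl ring on one nitrogen.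

What height should we look for? Here we lean on a blind forecast made from the structures. The forecaster thought that the two partners were poorly matched in polarity. It reasoned that the barrier would be the intrinsic one of an unactivated azide with an unactivated terminal alkyne. The forecaster argued that the fluorinated ring would trim that barrier a little. It expected the bending of the azide and the loss of the linear alkyne geometry to cost energy. On the overall energy the forecaster reasoned that two pi bonds would be traded for two new sigma bonds. It expected the new ring to add a further gain. It thought that the aryl group and the withdrawing groups would temper that gain slightly.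

Now we need an energy, and we fix our terms first: the setting, unless another is named: electronic energy, ωB97M-V/def2-TZVP//B3LYP-D3(BJ)/def2-SVP, the gas phase, with a barrier measured from the separated molecules. For the climb, the calculation arrives at a barrier that comes to 17.9 kcal/mol in electronic energy above the separated molecules at ωB97M-V/def2-TZVP//B3LYP-D3(BJ)/def2-SVP in the gas phase. The blind forecast of 24.0 kcal/mol for the barrier in electronic energy above the separated molecules at ωB97M-V/def2-TZVP//B3LYP-D3(BJ)/def2-SVP in the gas phase was 6.1 kcal/mol too high.

Where do we start the count? The two partners can also meet in a complex at the reactant end of the path. From that complex we read a barrier that comes to 24.2 kcal/mol in electronic energy above the complex of the two partners at ωB97M-V/def2-TZVP//B3LYP-D3(BJ)/def2-SVP in the gas phase. Counted from the complex of the two partners the barrier in electronic energy at B3LYP-D3(BJ)/def2-SVP in the gas phase is 8.9 kcal/mol higher than counted from the separated molecules. One caution: in a basis of this size each partner borrows the other's basis functions once the two are close, which lowers the complex and the transition state by a few kcal/mol against the separated molecules (basis-set superposition).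

Now we keep the geometries and change the method. On the geometries optimised at B3LYP-D3(BJ)/def2-SVP, the saddle point's and those of the minima on both sides, the barrier in electronic energy above the separated molecules in the gas phase comes to 11.5 kcal/mol at B3LYP-D3(BJ)/def2-SVP, 15.8 kcal/mol at B3LYP/6-31G(d), 20.8 kcal/mol at M06-2X/def2-TZVP, 15.0 kcal/mol at PBE0-D3(BJ)/def2-TZVP and 17.9 kcal/mol at ωB97M-V/def2-TZVP. Taking the shifts one at a time, in electronic energy in the gas phase, the change from B3LYP-D3(BJ)/def2-SVP to B3LYP/6-31G(d)//B3LYP-D3(BJ)/def2-SVP raises the barrier, counted from the separated molecules, by 4.3 kcal/mol. Next, in electronic energy in the gas phase, the change from B3LYP-D3(BJ)/def2-SVP to M06-2X/def2-TZVP//B3LYP-D3(BJ)/def2-SVP raises the barrier, counted from the separated molecules, by 9.3 kcal/mol. Third, in electronic energy in the gas phase, the change from B3LYP-D3(BJ)/def2-SVP to PBE0-D3(BJ)/def2-TZVP//B3LYP-D3(BJ)/def2-SVP raises the barrier, counted from the separated molecules, by 3.5 kcal/mol.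

Where does the step lead us? The path ends with a reaction energy of -65.8 kcal/mol in electronic energy between the minima at the two ends of the path at ωB97M-V/def2-TZVP//B3LYP-D3(BJ)/def2-SVP in the gas phase. We also note a reaction energy of -62.5 kcal/mol in electronic energy between the minima at the two ends of the path at B3LYP-D3(BJ)/def2-SVP in the gas phase. The two sides show a reaction energy of -72.0 kcal/mol in electronic energy between the separate, relaxed molecules of the two sides at ωB97M-V/def2-TZVP//B3LYP-D3(BJ)/def2-SVP in the gas phase. The blind forecast of -58.0 kcal/mol for the reaction energy in electronic energy between the separate, relaxed molecules of the two sides at ωB97M-V/def2-TZVP//B3LYP-D3(BJ)/def2-SVP in the gas phase was 14.0 kcal/mol too high.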